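Two bonds must change in `c1(nc(N)n[c:1](c1-c1ccccc1)[Cl:6])N[C@H]1[C@H](O)[C@@H]([C@@H](CO)C1)O.C[NH:7]C>>c1cc(-c2[c:1]([NH+:7](C)C)nc(nc2N[C@@H]2C[C@H](CO)[C@H]([C@H]2O)O)N)ccc1.[Cl-:6]`: C1-N7 forms and C1-Cl6 breaks. The step is an attack by a neutral amine at a heteroaryl carbon that carries chlorine. The substrate carries chlorine on C1, and N7 of the dimethylamine has to bond to that same carbon; in the product N7 bears a positive formal charge and chloride stands alone as an anion.

Before any figure is believed, what has to be known? How high does the saddle point lie, in which kind of energy, and above which zero? What changes if the kind of energy changes, and what changes if the zero does? Where does the step come out?

Every figure below has a frame: gas-phase electronic energy is meant, measured from the separate molecules, if nothing else is said. Both energies and geometries are those of OrbMol v2 (a neural network potential). What does the saddle point cost in that frame? The calculation shows a 19.5 kcal/mol barrier in electronic energy above the separate molecules. The path started from one initial conformer.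

Is electronic energy the right thing to quote, though? A sceptic wants the free energy too, and that brings in the soft vibrations. The treatment of low modes after Grimme places the entropy of each vibration between that of a harmonic oscillator and that of a free rotor, closer to the rotor the softer the vibration, and leaves zero-point energy and enthalpy harmonic. In free energy (low modes treated after Grimme, at 298 K and 1 atm), the barrier from the isolated molecules lies 15.3 kcal/mol above its value in electronic energy. The saddle point then carries a 34.8 kcal/mol barrier in free energy above the separated molecules.

Next, the zero. Must the count begin at the separated molecules? The two partners also form a bound minimum of their own, and that minimum is a second zero. From the complex of the two partners the electronic barrier is 7.6 kcal/mol higher than from the separate molecules. How high is the saddle point seen from that minimum? The computed answer is a 27.1 kcal/mol barrier in electronic energy above the complex of the two partners. In free energy, the same question brings a 29.8 kcal/mol barrier in free energy above the complex of the two partners.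

Where does the step lead? It comes with a reaction energy that comes to 11.4 kcal/mol in electronic energy from one end of the path to the other, where the products lie together as an ion pair (from the complex, not from the isolated molecules). The potential imitates ωB97M-V/def2-TZVPD. To match DFT on steps of this kind, the energy of the saddle point was lowered by three tenths of a kcal/mol.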